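How high is the barrier when a copper hydride passes its hydrogen to a bound alkene and the metal ends on the terminal carbon? The answer begins with the drawing, which sets out the whole change: `[CuH:1]<-1<-2(<-[CH2:4]=[CH:2]2CSc2nsc(n2)NC(Nc2ccc(Br)cc2)=O)<-[P](C)(C)c2ccccc2[P]1(C)C>>[Cu:1]<-1([CH2:4][CH2:2]CSc2nsc(n2)NC(=O)Nc2ccc(Br)cc2)<-[P](C)(C)c2ccccc2[P]1(C)C`. The step is the shift of a hydride from copper to the inner carbon of a bound alkene. An arrow in the drawing shows a ligand atom that lends electrons to the metal, and arrows from neighbouring carbons stand for one side-on hold. Read this way, the start shows Cu1 holding H1 and, side-on, the alkene carbons C2 and C4. The ligands on Cu1 at the start include bis(dimethylphosphino)benzene. Both phosphorus atoms stay on Cu1 from start to end, forming a chelate ring that takes no part in the change. C4 is the terminal methylene of the alkene, while C2 carries a side chain that ends in a bromophenyl urea. That chain stays as drawn throughout.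

Attention then turns to the atoms that move. As drawn, C2-H1 forms, and Cu1-H1 and Cu1-C2 break. In the end structure, Cu1 is bonded to C4, the former H1 sits on C2, and C2-C4 is a single bond where the start has a double one.

The drawing leaves several questions open. Which way does the alkene add? The drawing set the direction of addition, the calculation did not choose it, and the direction with Cu1 on C2 is not told here. Does the account cover the whole cycle? This is a single step of the cycle, from a complex treated as already formed. Was any other part of the molecule tried? No other reactive group of the molecule was tested. Which spin state applies? The complex was taken as a singlet throughout. OrbMol v2 (a neural network potential) provided both energies and geometries; the potential was trained to reproduce ωB97M-V/def2-TZVPD, and geometries and energies carry a correction from a small network, which learned at that level from related steps but from none that leave copper on the end carbon.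

How far has H1 travelled at the transition state? At the top C2-H1 measures 1.64 Å. Cu1-H1 is 1.58 Å at the outset and 1.61 Å at the top. Cu1-C2 is 2.13 Å at the outset and 2.10 Å at the top. C2-C4 is 1.37 Å at the outset and 1.42 Å at the top. Bond lengths at the end are left out, as too few were checked.

How much energy does the passage cost? Gas-phase electronic energy is meant, measured from the first minimum. The step takes a climb of 9.7 kcal/mol to the saddle point. A single initial conformer lies behind the barrier. The second minimum sits 14.7 kcal/mol below the first. The finish lies behind a return barrier of 24.4 kcal/mol. Electronic energies include no zero-point energy, and a hydrogen moves in this step.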